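Take a look at the reaction as drawn, and begin with what sits at the reacting atoms: `Fc1c(F)c(F)c(C[C:8]#[CH:9])c(F)c1F.Cl[B:7](Cl)[Cl:3]>>Fc1c(F)c(F)c(C/[C:8](=[CH:9]/[Cl:3])[B:7](Cl)Cl)c(F)c1F`. What do you find on the two alkyne carbons? C9 is the end of the triple bond and carries one hydrogen, while C8 carries a methylene group, which joins it to a benzene ring whose other five positions each bear a fluorine. And the second molecule? It is boron trichloride: B7 has three chlorines around it, and the one to keep your eye on is labelled Cl3. Neither molecule carries a formal charge as drawn. As drawn, from left to right, this step is a haloboration of an alkyne, boron and the halogen adding to one side over four centres.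

Which bonds change, then? Two bonds form, C8-B7 and C9-Cl3, and one breaks, B7-Cl3. The triple bond C8-C9 drops to a double bond. Which carbon takes which atom? Boron goes to the inner carbon, the one with the methylene group, and Cl3 goes to the terminal carbon, the one with the hydrogen. What is new in the product? It is an alkene in which C9 bears Cl3 and its hydrogen, C8 bears B7 and the methylene group, and B7 bears two chlorines and C8. As drawn, B7 and Cl3 stand cis across the C8-C9 double bond.

Both barriers are electronic energies in the gas phase, counted from the separated molecules, on geometries from B3LYP-D3(BJ)/def2-SVP. This step's barrier reads 20.6 kcal/mol at M06-2X/def2-TZVP and 17.8 kcal/mol at ωB97M-V/def2-TZVP, a move by -2.8 kcal/mol. Computed alike, 87 steps of its class show a median move of -2.5 kcal/mol; the middle eight tenths reach from -3.2 kcal/mol to -1.9 kcal/mol: this step lies inside that span. What carries over to a next step computed alike is the barrier at M06-2X/def2-TZVP plus the class's median, with an allowance of 0.7 kcal/mol, as an estimate of the barrier at ωB97M-V/def2-TZVP: the sum lay that near in eight of ten or more of the steps counted. The bare distance between this step's two barriers is 2.8 kcal/mol; after the median is added the sum, 18.1 kcal/mol, stands 0.3 kcal/mol away, within the allowance. This step belongs to the 87 steps counted.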